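Student: Which bonds change when this ketene meets propyne, and how high is the barrier?

Tutor: Look at the groups first, in the reaction as drawn: `O=[N+]([O-])c1cccc([C:10]([CH:5]=[C:2]=[O:7])=[O:4])c1.C[C:6]#[CH:1]>>C[c:6]1[o:4][c:10](-c2cccc([N+](=O)[O-])c2)[cH:5][c:2](=[O:7])[cH:1]1`. On the left stands `O=[N+]([O-])c1cccc([C:10]([CH:5]=[C:2]=[O:7])=[O:4])c1`. C2 is the ketene carbon, and double bonds join it to O7 and to C5. C5 carries one hydrogen and is joined by a single bond to C10. C10 is the carbon of a ketone group: it bears O4 and a benzene ring, and that ring carries a nitro group in the meta position. The oxygen O4 and the ketene carbon C2 thus stand at the two ends of a chain of four atoms: O4, C10, C5, C2. The partner `C[C:6]#[CH:1]` offers two carbons joined by a triple bond: C6 carries the methyl group and C1 carries the terminal hydrogen.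

Now read the right-hand side, `C[c:6]1[o:4][c:10](-c2cccc([N+](=O)[O-])c2)[cH:5][c:2](=[O:7])[cH:1]1`. Count around its ring: O4, C10, C5, C2, C1, C6, which makes six atoms. Two bonds form to close it, O4-C6 and C2-C1. The methyl-bearing carbon of the alkyne therefore ends up on the ketone oxygen, and the carbon with the terminal hydrogen ends up on the ketene carbon. Inside the old chain the drawn bonds shift: C10-C5 rises to a double bond, O4-C10 drops to a single bond, and C5-C2 drops to a single bond. C6-C1 drops from a triple to a double bond. O7 stays on C2 as the oxygen of the new ring ketone, the nitro-bearing benzene ring stays on C10, and C5 keeps its hydrogen.

No structure was relaxed in a solvent: each number there rests on single points at the gas-phase geometries and is set against the gas phase; energies are electronic, at B3LYP-D3(BJ)/def2-SVP, the barrier counted from the complex of the two partners; 0.5 kcal/mol or less counts as about the same. The calculation gives this step a barrier of 17.8 kcal/mol in the gas phase. Acetonitrile raises the barrier by 0.9 kcal/mol in the conductor-like model and raises it by 0.5 kcal/mol in SMD: the second counts as about the same as in the gas phase. Toluene raises the barrier by 0.5 kcal/mol in the conductor-like model and lowers it by 0.4 kcal/mol in SMD: both count as about the same as in the gas phase. Acetonitrile and toluene leave the barrier about where the other does, 0.4 kcal/mol apart, both in the conductor-like model. The charges are IAO charges. The labelled atoms are, as drawn, O4, O7, C1, C2, C5, C6 and C10: O4-C6 and C2-C1 are the bonds that form among them, and C10-C5, O4-C10, C5-C2, C6-C1 and O7-C2 are the bonds that change in order, though the last is drawn double on both sides and changes only in its computed order. At the transition state the labelled atoms bear 0.13 e more charge, signs aside, than at the reactant end of the path. Of every 100 steps computed alike whose labelled atoms bear over 0.10 e more charge, signs aside, at the transition state, acetonitrile in the conductor-like model lowers the barrier in 62, leaves it about the same in 21 and raises it in 17: this step is one of the 17 with the higher barrier; in SMD acetonitrile leaves this step's barrier about the same.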